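`c1ccc([C:4]([CH:7]=[C:9]=[O:1])=[O:3])cc1.C[C:10]#[CH:5]>>C[c:10]1[o:3][c:4](-c2ccccc2)[cH:7][c:9](=[O:1])[cH:5]1`

`c1ccc([C:4]([CH:7]=[C:9]=[O:1])=[O:3])cc1.CO[C:10]#[CH:5]>>CO[c:10]1[o:3][c:4](-c2ccccc2)[cH:7][c:9](=[O:1])[cH:5]1`

As drawn, from left to right, either reaction is a [4+2] cycloaddition of an alpha-oxoketene with an alkyne to a 4H-pyran-4-one.

Same in both the methyl member and the methoxy member: the alpha-oxoketene. Phenyl sits on C4, C4 carries the carbonyl oxygen O3 and is bonded to C7, and C7 carries one hydrogen and is double-bonded to the ketene carbon C9, which ends in O1. The stretch O3, C4, C7, C9 is the four-atom part that goes into the new ring. Also the same: the partner is a terminal alkyne, with C10 triple-bonded to C5 and one hydrogen on C5.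

Two bonds form, in both members: O3-C10 and C9-C5. None is drawn as breaking. Within the drawn skeleton, O3-C4 drops to a single bond, C7-C9 drops to a single bond, C4-C7 rises to a double bond, and C10-C5 drops to a double bond.

The one changed group stands on C10: a methyl group in the methyl member, a methoxy group, attached through its oxygen, in the methoxy member. C10 is itself an atom that gains a bond, the one to O3. The phenyl on C4 is the same in both.

The product ring is six-membered and holds one oxygen. Round it run O3, C4, C7, C9, C5, C10, with phenyl on C4, the ketone oxygen O1 on C9, and one hydrogen each on C7 and C5. The methyl member's product has methyl on C10, right beside the ring oxygen O3; the methoxy member's has methoxy in that place.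

The zero of both barriers is the separated molecules; a gap is called only where it is larger than 1.0 kcal/mol; one set of geometries, from B3LYP-D3(BJ)/def2-SVP, serves both levels; the barriers are given in electronic energy, in the gas phase.

At B3LYP-D3(BJ)/def2-SVP one finds a barrier of 12.3 kcal/mol for the methyl member and of 3.0 kcal/mol for the methoxy member; the methoxy member's is the lower by 9.3 kcal/mol.

The barriers at B3LYP-D3(BJ)/def2-TZVP are 15.6 kcal/mol for the methyl member and 6.1 kcal/mol for the methoxy member, a gap of 9.5 kcal/mol with the methoxy member as the lower.

Going from B3LYP-D3(BJ)/def2-SVP to B3LYP-D3(BJ)/def2-TZVP, the barrier of the methyl member moves by +3.3 kcal/mol, that of the methoxy member by +3.1 kcal/mol; the gap between the two, counted as the methoxy member's barrier less the methyl member's, changes from -9.3 kcal/mol to -9.5 kcal/mol, by 0.2 kcal/mol.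

Over 299 counted pairs, made of 216 reactions of this class, a barrier's move has a median size of 3.6 kcal/mol, a gap's move one of 0.3 kcal/mol, and eight of ten gaps move by no more than 0.6 kcal/mol; among the 196 pairs with a called gap at B3LYP-D3(BJ)/def2-SVP the order is the same at B3LYP-D3(BJ)/def2-TZVP for 179, the other way round for none and too close to call for 17; the count takes in this pair too.

If a further pair of this class is in question, the estimate of the gap at B3LYP-D3(BJ)/def2-TZVP is the gap at B3LYP-D3(BJ)/def2-SVP, to within 0.6 kcal/mol in eight cases of ten; the barriers themselves move at least twice as far: 3.6 kcal/mol in the median against 0.3 kcal/mol; how true either level is lies outside these numbers.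

With 0.2 kcal/mol, the move of this pair's gap lies within the allowance of 0.6 kcal/mol; the order of the two holds, with the methoxy member the lower at B3LYP-D3(BJ)/def2-SVP as at B3LYP-D3(BJ)/def2-TZVP.

How often such an estimate holds was counted on some computed cases of the class; for further cases it may hold less often.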